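What the forecaster could see was the pair of drawn structures, the list of bonds that change, and the method; what it could not see was any energy, length or bond order. The reactant `N=[C:6]=[N:2][N:8]=[C:3]=N` is an open chain in which N2 and N8 are joined to each other and each carries a cumulated carbon, C6 on N2 and C3 on N8, with a terminal imine nitrogen at the outer end of each arm. The product `[H]/N=[c:6]1/[c:3](=N/[H])[n:8][n:2]1` is a four-membered ring made of C6, C3, N8 and N2, with an imine group standing outside the ring on each carbon. One bond is new, C3-C6 forms, and nothing breaks.

From these structures the forecaster reasoned that the step is a ring closure of a four-atom pi system whose termini are the two cumulene carbons. It reasoned that these carbons would have to bend, and that the chain would have to turn about the nitrogen-nitrogen bond before the termini could meet. The outer imine groups were expected to rotate along with the closing twist. A small ring holding two adjacent nitrogens with their lone pairs should, the forecaster argued, be an unfavourable product. The forecaster concluded that the barrier should exceed that of ordinary six-electron closures. For the geometry, the forecaster assumed that carbon-carbon formation in small-ring closures would reach the saddle point with the new bond still incomplete yet inside the nonbonded contact of the open chain. The forecaster judged that a product without a marked driving force should place the transition state in the middle of the path, neither near one end nor near the other.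

The calculation locates one saddle point, in which the reacting atoms form a ring of four atoms, and the path has a single stage. The mode that carries the system across has a single imaginary frequency of 1000i cm-1. The optimised saddle point shows a C3-C6 distance of 1.97 Å at the transition state, to be set beside a C3-C6 distance of 1.52 Å at the product end of the path. On this distance, the blind forecast of 2.05 Å for C3-C6 at the transition state is 0.08 Å longer than the calculated value and counts as a hit.

For the height of the step a convention is needed: energies are given in electronic energy at M06-2X/def2-TZVP//B3LYP-D3(BJ)/def2-SVP in the gas phase, unless something else is named, and a barrier is counted from the minimum at the reactant end of the path. The closure has a barrier of 55.9 kcal/mol in electronic energy above the minimum at the reactant end of the path at M06-2X/def2-TZVP//B3LYP-D3(BJ)/def2-SVP in the gas phase. The blind forecast of 38.0 kcal/mol for the barrier in electronic energy above the minimum at the reactant end of the path at M06-2X/def2-TZVP//B3LYP-D3(BJ)/def2-SVP in the gas phase lies 17.9 kcal/mol under the calculated value. The ring itself comes with a 14.6 kcal/mol reaction energy in electronic energy between the minima at the two ends of the path at M06-2X/def2-TZVP//B3LYP-D3(BJ)/def2-SVP in the gas phase.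

There remains the question of how far the bonding has moved at the saddle point. In what follows, by bond order is meant the Wiberg bond order in the IAO basis, by charge the IAO charge, at B3LYP-D3(BJ)/def2-SVP. The new contact appears as C3-C6 with a bond order of 0.40 at the transition state, and C3-C6 has covered 40% of the way to its product bond order. Around the rest of the ring the analysis finds N8-C3 with a bond order of 1.38, N8-N2 with a bond order of 1.38 and N2-C6 with a bond order of 1.38. The two carbon termini carry a charge of 0.35 e on C3 at the reactant end of the path and a charge of 0.35 e on C6. At the saddle point the same atoms have a charge of 0.23 e on C3 at the transition state and a charge of 0.23 e on C6. As to where the saddle point lies along the path, the blind forecast that the transition state would be central does not hold: this is an early transition state.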